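`C/[C:9](=[CH:5]/[C:6](C(F)(F)F)=[O:1])[O:3][C:7](=O)c1ccccc1F>>C[C:9](/[CH:5]=[C:6](/C(F)(F)F)[O:1][C:7](=O)c1ccccc1F)=[O:3]`

`CC(C)(C)[C:7](=O)[O:3]/[C:9](C)=[CH:5]\[C:6](C(F)(F)F)=[O:1]>>CC(C)(C)[C:7](=O)[O:1]/[C:6](C(F)(F)F)=[CH:5]\[C:9](C)=[O:3]`

Each of the two reactions drawn here, read from left to right, is a 1,5-shift of an acyl group between the two oxygens of an enol ester of a 1,3-dicarbonyl compound.

The single change between the two structures is the group on C7: the 2-fluorophenyl member carries a benzene ring there, with fluorine on the ring carbon next to the one bonded to C7, and the tert-butyl member carries a quaternary carbon with three methyl groups. C7 is itself a reacting atom, so the changed group stands directly on the atom that gains one bond and loses another. The remaining atoms are the same in both reactants. In each, C7 is the carbonyl carbon of an ester whose single-bonded oxygen, O3, is attached to C9. C9 also bears a methyl group and is double-bonded to C5, a carbon with one hydrogen. C5 is bonded to C6, a ketone carbon that bears a trifluoromethyl group and the carbonyl oxygen O1. In both reactions O1-C7 forms and O3-C7 breaks. Along the chain between the two oxygens, C9-O3 rises to a double bond, C5-C9 drops to a single bond, C6-C5 rises to a double bond and O1-C6 drops to a single bond. Each product is again an enol ester: O1 carries the acyl group, C6 is double-bonded to C5, and C9 is the carbonyl carbon of a methyl ketone.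

Both levels are asked on one set of geometries, optimised at B3LYP-D3(BJ)/def2-SVP; a barrier means, for both members, the height above the reactant at its lowest located minimum; the barriers are told in electronic energy, in the gas phase; a gap is called only where it is larger than 1.0 kcal/mol.

For the 2-fluorophenyl member the barrier at B3LYP-D3(BJ)/def2-SVP is 13.8 kcal/mol, for the tert-butyl member it is 12.2 kcal/mol; the gap is 1.6 kcal/mol, and the lower barrier is the tert-butyl member's.

At ωB97M-V/def2-TZVP the calculation gives 16.2 kcal/mol for the 2-fluorophenyl member and 14.6 kcal/mol for the tert-butyl member: the tert-butyl member has the lower one, by 1.6 kcal/mol.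

The change from B3LYP-D3(BJ)/def2-SVP to ωB97M-V/def2-TZVP moves the 2-fluorophenyl member's barrier by +2.4 kcal/mol and the tert-butyl member's by +2.4 kcal/mol; the gap, the tert-butyl member's barrier less the 2-fluorophenyl member's, stays at -1.6 kcal/mol: no move, to the tenth.

Over 311 counted pairs, made of 235 reactions of this class, a gap moves by 0.4 kcal/mol in the median where a barrier moves by 1.9 kcal/mol (sizes alone), and by 0.8 kcal/mol or less in eight pairs of ten; among the 175 pairs with a called gap at B3LYP-D3(BJ)/def2-SVP the order is the same at ωB97M-V/def2-TZVP for 146, the other way round for none and too close to call for 29; this pair is among those counted.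

Turning to a further pair of the class, what the gap is at B3LYP-D3(BJ)/def2-SVP serves as the estimate at ωB97M-V/def2-TZVP, and 0.8 kcal/mol is what eight of ten keep within; a single barrier is another matter: its median move, 1.9 kcal/mol, is at least twice the gap's, 0.4 kcal/mol; the 0.8 kcal/mol comes from the spread of the gaps' moves and holds nothing of the error of either level.

For this pair the gap's move is 0.0 kcal/mol: within the 0.8 kcal/mol of eight in ten; the order of the two holds, with the tert-butyl member the lower at B3LYP-D3(BJ)/def2-SVP as at ωB97M-V/def2-TZVP.

How often such an estimate holds was counted on some computed cases of the class; for further cases it may hold less often.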